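A benzene ring and a lactone ring share an edge, and from the benzene ring an ether oxygen and a methylene group lead to a second benzene ring that bears a chlorine: `[NH:2]([c:3]1c2c(cc(OCc3cc(ccc3)Cl)cc2)oc(=O)[cH:1]1)[C:5](=[O:7])[CH2:6]Cl`. The lactone ring carries the nitrogen N2 on C3, and N2 holds H2 and the chloroacetyl group, in which C5 bears O7 and the chloromethyl carbon C6. The moving part is the bond C5-N2. The motion is a rotation about the carbon-nitrogen bond of an N-aryl amide. C3 and H2 trade places: C3 is on the side of O7 before the turn, H2 after the turn. Both energies and geometries were taken from the neural network potential OrbMol v2.

The forecast saw a note on the starting form, the drawing and the kind of step, and no number. It took the turn to break the donation of the nitrogen lone pair into the carbonyl, and it began from the cost of that loss in a plain secondary amide in the gas phase. The lone pair was judged to be already partly drawn into the electron-poor lactone ring through C3, which trimmed the barrier, while the chloromethyl group made C5 hungrier for electrons and pushed slightly the other way. The start was credited with extra stabilisation from a ring almost in line with the amide, a weak contact between the hydrogen on C1 and O7, and H2 lying near the chlorine. The end form was held to be clearly higher, having lost both contacts, with the ring beside the chloromethyl group and forced out of plane by the fused-ring hydrogen next to C3. At the saddle the lone pair was pictured at right angles to the carbonyl system, leaving the axis close to a single bond.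

Barriers count from the starting form, in gas-phase electronic energy. The computation finds a climb of 17.3 kcal/mol to the saddle point. A single initial conformer stands behind the barrier. For the barrier the forecast stood at 16.0 kcal/mol, 1.3 kcal/mol too low. The end lies 3.3 kcal/mol above the start, which leaves 14.0 kcal/mol for the reverse step. The forecast of 5.0 kcal/mol for the end minus the start turned out 1.7 kcal/mol too high. OrbMol v2 stands in for ωB97M-V with def2-TZVPD. At the saddle point C5-N2 is 1.44 Å; it is 1.36 Å before the turn and 1.38 Å after the turn. For the axis at the transition state the guess stood at 1.43 Å, 0.01 Å too short. C5-O7 is 1.21 Å before the turn, 1.19 Å at the saddle and 1.21 Å after the turn. C5-C6 passes from 1.52 Å through 1.51 Å at the transition state to 1.52 Å. At the saddle point the sum of the three bond angles at N2 comes to about 350°; it is 357° before the turn and 358° after the turn. The torsion angle O7-C5-N2-C3 passes from about 10° through -78° in the transition state to about 180°. At the transition state the torsion O7-C5-N2-H2 comes to 68°; it is about 170° before the turn and about 15° after the turn. At the saddle point C3 and H2 straddle the carbonyl plane and lean toward O7. C5-C6 turns as well on the way, and N2-C3 turns as well on the way. The twist about N2-C3 (zero when flat) goes from about 60° before the turn to about 20° at the transition state and to about 65° after the turn. In the computed starting conformer, the ring is twisted further out of line with the amide than the forecast had it. Just one of the two paths over the top was followed.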